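Exam question: for the step `CC/[CH:7]=[N+:4](/C)[O-:1].C/[CH:5]=[CH:3]/CC#N>>CC[C@@H:7]1[N:4](C)[O:1][C@@H:3](CC#N)[C@@H:5]1C`, how high is the barrier at each level of theory, what is the reaction energy, and how far does the barrier shift from level to level?

The ring of atoms in which the bonds change holds five atoms at the saddle point: O1, N4, C7, C5 and C3. On the left, C7 carries an ethyl group and a double bond to N4. N4 carries a methyl group and a positive formal charge, and O1 carries a negative formal charge. In the other molecule, C5 and C3 share a double bond. C5 carries a methyl group, and C3 carries a methylene group with the cyano group on it. The step drawn here, read from left to right, is a 1,3-dipolar cycloaddition of a nitrone to an alkene. C7-C5 forms and O1-C3 forms. C7-N4 drops to a single bond, and C5-C3 drops to a single bond. In the product, N4 and O1 carry no formal charge. The saddle point is exo, with the methyl group on C5 as the reference group.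

The saddle point and the minima on both sides were optimised at B3LYP-D3(BJ)/def2-SVP, and each further level is a single point on those geometries. How high is the saddle point, and what energy does the whole step carry? Unless something else is named, barriers are counted from the separated molecules and given in electronic energy, in the gas phase, at B3LYP-D3(BJ)/def2-SVP. For this step the calculation gives a barrier of 11.2 kcal/mol at B3LYP-D3(BJ)/def2-SVP in the gas phase, in electronic energy, above the separated molecules. Closing the ring comes with a reaction energy of -29.3 kcal/mol at B3LYP-D3(BJ)/def2-SVP in the gas phase, in electronic energy, between the separate, relaxed molecules of the two sides.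

What happens when only the basis set is changed? The single point with the second basis set gives a barrier of 10.8 kcal/mol at B3LYP-D3(BJ)/6-31G(d)//B3LYP-D3(BJ)/def2-SVP in the gas phase, in electronic energy, above the separated molecules. For the whole step, the computed value is a reaction energy of -30.8 kcal/mol at B3LYP-D3(BJ)/6-31G(d)//B3LYP-D3(BJ)/def2-SVP in the gas phase, in electronic energy, between the separate, relaxed molecules of the two sides. In electronic energy in the gas phase, the change from B3LYP-D3(BJ)/def2-SVP to B3LYP-D3(BJ)/6-31G(d)//B3LYP-D3(BJ)/def2-SVP moves the barrier, counted from the separated molecules, by 0.4 kcal/mol: the two values count as about the same.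

And what happens when the functional and the basis set are both changed? The remaining single point gives a barrier of 15.5 kcal/mol at PBE0-D3(BJ)/def2-TZVP//B3LYP-D3(BJ)/def2-SVP in the gas phase, in electronic energy, above the separated molecules. Its value for the whole step is a reaction energy of -30.2 kcal/mol at PBE0-D3(BJ)/def2-TZVP//B3LYP-D3(BJ)/def2-SVP in the gas phase, in electronic energy, between the separate, relaxed molecules of the two sides. In electronic energy in the gas phase, the change from B3LYP-D3(BJ)/def2-SVP to PBE0-D3(BJ)/def2-TZVP//B3LYP-D3(BJ)/def2-SVP raises the barrier, counted from the separated molecules, by 4.3 kcal/mol.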